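Student: How high is the barrier for closing `N[C:5](=[O:2])/[C:1](O)=[N:9]\O` to `Nc1on(O)c1O`, and what does the number come to when the level of theory is changed?

Tutor: Begin with the bonds. One bond has to be made: N9-O2 forms, joining the oxime nitrogen to the oxygen of the amide carbonyl group. No bond of the skeleton is broken. Written with its labels the step is `N[C:5](=[O:2])/[C:1](O)=[N:9]\O>>N[c:5]1[o:2][n:9](O)[c:1]1O`. In the reactant the chain runs from O2 to C5, from C5 to C1 and from C1 to N9, so the two ends that meet are the ends of a chain of four atoms. At the saddle point the reacting atoms form a ring of four atoms, O2, C5, C1 and N9. The amino group stays on C5, one hydroxyl group stays on C1 and the other stays on N9.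

The structures give no energy, and that is where your question starts. A barrier always belongs to a level, which has to be named along with it. The saddle point and the minima on both sides were optimised at B3LYP-D3(BJ)/def2-SVP, and every other level is a single point on those structures. The convention is this: energies are given in electronic energy at B3LYP-D3(BJ)/def2-SVP in the gas phase, unless something else is named, and a barrier is counted from the minimum at the reactant end of the path.

How high is the climb to the four-membered ring at the level of the geometries? The calculation gives a 91.6 kcal/mol barrier in electronic energy above the minimum at the reactant end of the path at B3LYP-D3(BJ)/def2-SVP in the gas phase. Where does the path end? The closure has an 81.9 kcal/mol reaction energy in electronic energy between the minima at the two ends of the path at B3LYP-D3(BJ)/def2-SVP in the gas phase.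

Now take away the dispersion term. That single point yields a 91.4 kcal/mol barrier in electronic energy above the minimum at the reactant end of the path at B3LYP/def2-SVP//B3LYP-D3(BJ)/def2-SVP in the gas phase. As for the term itself, at B3LYP-D3(BJ)/def2-SVP, in electronic energy, the D3(BJ) dispersion term moves the barrier, counted from the minimum at the reactant end of the path, by 0.2 kcal/mol, which counts as about the same.

Next come the two levels with the other basis set. The first of them has a 95.8 kcal/mol barrier in electronic energy above the minimum at the reactant end of the path at M06-2X/def2-TZVP//B3LYP-D3(BJ)/def2-SVP in the gas phase, and with it a 77.6 kcal/mol reaction energy in electronic energy between the minima at the two ends of the path at M06-2X/def2-TZVP//B3LYP-D3(BJ)/def2-SVP in the gas phase. Against the level of the geometries, going from B3LYP-D3(BJ)/def2-SVP to M06-2X/def2-TZVP//B3LYP-D3(BJ)/def2-SVP, in electronic energy in the gas phase, raises the barrier, counted from the minimum at the reactant end of the path, by 4.2 kcal/mol.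

The remaining level returns a 91.4 kcal/mol barrier in electronic energy above the minimum at the reactant end of the path at ωB97M-V/def2-TZVP//B3LYP-D3(BJ)/def2-SVP in the gas phase, beside a 76.6 kcal/mol reaction energy in electronic energy between the minima at the two ends of the path at ωB97M-V/def2-TZVP//B3LYP-D3(BJ)/def2-SVP in the gas phase. For this one, going from B3LYP-D3(BJ)/def2-SVP to ωB97M-V/def2-TZVP//B3LYP-D3(BJ)/def2-SVP, in electronic energy in the gas phase, moves the barrier, counted from the minimum at the reactant end of the path, by 0.2 kcal/mol, which counts as about the same.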